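`O1c2ccc(cc2CC1)S(N1CC[CH:6]([C:3](=[O:1])[NH:5][c:4]2nccn2C)CC1)(=O)=O`

On the carbonyl carbon C3 sit the oxygen O1 and the piperidine ring carbon C6, and on the nitrogen N5 sit the hydrogen H5 and the imidazole ring carbon C4. You asked what it costs to swing those groups around in this molecule, so let us look at the drawing: `O1c2ccc(cc2CC1)S(N1CC[CH:6]([C:3](=[O:1])[NH:5][c:4]2nccn2C)CC1)(=O)=O`

The moving part is C3-N5, and start and end are drawn alike. The motion is a rotation around the carbon-nitrogen bond of an N-aryl amide. Each end of the motion has its own arrangement about that bond. In the first minimum C4 stands on the side of O1, and in the second minimum H5 does. The neural network potential OrbMol v2 produced structures and energies.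

The forecaster began from the usual secondary amide form, with the imidazole ring able to stay almost in the amide plane and its pyridine-like nitrogen sitting near H5 in a weak contact, while the methyl on the ring nitrogen leaned toward O1 or the ring tilted a little to ease that contact. The main cost of turning, the forecaster reasoned, was the lost overlap between the lone pair on N5 and the carbonyl. Yet N5 already shared that lone pair with the electron-poor, amidine-like C4, which in the forecaster's view left this amide weaker in that overlap than an alkyl amide. At the saddle, the forecaster thought, N5 could pyramidalize and donate more fully into the ring, softening the barrier to below that of a simple alkyl amide and near that of an anilide, or a little under it. The branched C6 seemed to add modest crowding, mainly against the end form where the ring faces it, and the distant sulfonyl and fused part looked like a spectator. Finally the forecaster pictured C3-N5 giving up its partial double-bond character and stretching toward a single bond, helped by the pyramidal nitrogen.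

How high does the barrier lie, then? Gas-phase electronic energy is meant, counted from the first minimum, where nothing else is named. The computation shows a barrier of 16.2 kcal/mol in electronic energy, alongside a barrier of 15.2 kcal/mol in free energy at 298 K, low modes treated after Grimme. The path was followed from a single initial conformer. The forecast of 15.5 kcal/mol for the barrier in electronic energy proved 0.7 kcal/mol too low. The end lies at 0.0 kcal/mol in electronic energy against the start, which counts as level, and the free energy of the step at 298 K comes to 0.1 kcal/mol.

Now follow the turn by its angles. In the first minimum the dihedral angle O1-C3-N5-H5 is about -170°, at the saddle point 81°, in the second minimum about -10°. The torsion O1-C3-N5-C4 moves from about -20° through -54° at the saddle to about -170°. At the transition state both groups on N5 lean toward O1, one on each face of the carbonyl plane.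

Next, read the distances and the shape at the nitrogen. C3-N5 goes from 1.38 Å in the first minimum to 1.46 Å in the transition state and to 1.38 Å in the second minimum. The guess for the axis at the saddle point, 1.44 Å, was 0.02 Å too short. The angle sum at N5 reads about 345° at the saddle, against 353° in the first minimum and 357° in the second minimum. C3-O1 moves from 1.21 Å through 1.19 Å in the transition structure to 1.21 Å. C3-C6 moves from 1.51 Å in the first minimum to 1.50 Å at the saddle and to 1.51 Å in the second minimum.

Take one caution about the method with you. The potential imitates ωB97M-V in def2-TZVPD. The turn spreads to the neighbours as well: C4-N5 turns as well on the way, and C3-C6 turns as well on the way. Keep one further route in mind. Just one of the two ways over the top was calculated.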